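The question: how far does the barrier of this step differ from level to level when all levels share the structures of one optimisation?

One reactant is `FC(F)(F)c1ccc([N:7]=[N+:6]=[N-:5])cc1`. Its N7 is the azide nitrogen bound to carbon, and it sits on a benzene ring that holds a trifluoromethyl group para to N7. N6 comes next in the chain, and N5 is the terminal nitrogen. The other reactant is `c1coc([C:8]#[CH:2])c1`. Here C8, one end of the triple bond, bears a furan ring through the ring carbon next to the oxygen, and C2, the other end, bears only a hydrogen. The step as drawn is `FC(F)(F)c1ccc([N:7]=[N+:6]=[N-:5])cc1.c1coc([C:8]#[CH:2])c1>>FC(F)(F)c1ccc(-[n:7]2[n:6][n:5][cH:2][c:8]2-c2ccco2)cc1`. As drawn, from left to right, this step is a 1,3-dipolar cycloaddition of an azide to an alkyne.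

Two new bonds form, N7-C8 and N5-C2. The product holds a five-membered ring. In it N7 keeps the benzene ring, C8 keeps the furan ring and C2 keeps its hydrogen, so the two ring substituents stand on neighbouring atoms.

The saddle point and the minima on both sides were optimised at B3LYP-D3(BJ)/def2-SVP, and each other level here is a single point on those structures. Three things are open. What does going to M06-2X/6-311+G(d,p) do to the barrier? What does going to PBE0-D3(BJ)/def2-SVP do to it? And what are the barriers and reaction energies themselves?

What follows is electronic energy at B3LYP-D3(BJ)/def2-SVP in the gas phase, with each barrier counted from the complex of the two partners, wherever nothing else is named. For the first single point, going from B3LYP-D3(BJ)/def2-SVP to M06-2X/6-311+G(d,p)//B3LYP-D3(BJ)/def2-SVP, in electronic energy in the gas phase, raises the barrier, counted from the complex of the two partners, by 5.5 kcal/mol. For the second, going from B3LYP-D3(BJ)/def2-SVP to PBE0-D3(BJ)/def2-SVP//B3LYP-D3(BJ)/def2-SVP, in electronic energy in the gas phase, moves the barrier, counted from the complex of the two partners, by 0.7 kcal/mol: the two values count as about the same.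

As for the barriers themselves, one set of structures, the saddle point and the minima on both sides as optimised at B3LYP-D3(BJ)/def2-SVP, gives a barrier in electronic energy above the complex of the two partners in the gas phase of 21.9 kcal/mol at B3LYP-D3(BJ)/def2-SVP, 27.4 kcal/mol at M06-2X/6-311+G(d,p) and 21.2 kcal/mol at PBE0-D3(BJ)/def2-SVP.

The remaining question concerns the energy between the two ends of the path, and the levels come in the same order as before. For the level of the geometry, the step has a reaction energy of -59.5 kcal/mol at B3LYP-D3(BJ)/def2-SVP in the gas phase, in electronic energy, between the minima at the two ends of the path. Next comes a reaction energy of -60.8 kcal/mol at M06-2X/6-311+G(d,p)//B3LYP-D3(BJ)/def2-SVP in the gas phase, in electronic energy, between the minima at the two ends of the path. The last entry is a reaction energy of -69.4 kcal/mol at PBE0-D3(BJ)/def2-SVP//B3LYP-D3(BJ)/def2-SVP in the gas phase, in electronic energy, between the minima at the two ends of the path.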